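`CC(C)(C)[N:8]=[N+:6]=[N-:5].C[C:2]#[C:7]Br`

Before trusting any picture of this reaction, it is worth asking what the drawn structures alone commit us to. The reacting atoms form a ring of five: N8, N6 and N5 from the azide `CC(C)(C)N=[N+]=[N-]`, C2 and C7 from the alkyne `CC#CBr`. With labels the whole change is `CC(C)(C)[N:8]=[N+:6]=[N-:5].C[C:2]#[C:7]Br>>CC(C)(C)[n:8]1[n:6][n:5][c:7](Br)[c:2]1C`. N8 carries the tert-butyl group, N5 is the free end of the azide. C2 carries the methyl group and C7 the bromine atom. In the product `C[c:2]1[c:7](Br)[n:5][n:6][n:8]1C(C)(C)C` the substituted nitrogen sits next to the methyl-bearing carbon, so N8-C2 forms and N5-C7 forms. These are the two new bonds, and they close the ring.

What remains open? How far apart do the two pairs of atoms stand at the start of the stretch in which the bonds change, and what is the energy there? Where on that stretch does the transition state lie? Has one new bond come further than the other at that place? How high is the barrier?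

None of these can be answered until the terms are fixed. On energies, barriers are counted from the complex of the two partners; unless something else is named they are given in electronic energy, in the gas phase, at B3LYP-D3(BJ)/def2-SVP. On the bonds, the bond orders are of Wiberg's kind, in the IAO basis and the charges are IAO charges.

Now the reactant end, where the thing to look at is the pair of gaps between nitrogen and carbon. The calculation finds that at 4% of the stretch of the path in which the bonds change the electronic energy at B3LYP-D3(BJ)/def2-SVP in the gas phase is 17.4 kcal/mol above the complex of the two partners, with N8-C2 at 2.50 Å (bond order 0.08), N5-C7 at 2.47 Å (0.08).

The next thing a sceptic has to know is where the top of the path stands. Along the computed path, the transition state comes at 29% of the stretch of the path in which the bonds change. A position alone says nothing about its character, and here judged by how far the bond changes have come, the transition state is early. What of the two new bonds at that place? By their bond orders, N5-C7 and N8-C2 are about equally far along at the transition state. Is there any resting place on the way across? In the computed profile the path has a single stage.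

Beyond the top, the same two contacts are worth a second look, each with its length and its bond order beside the energy. Further toward the product, at 49% of the stretch of the path in which the bonds change the electronic energy at B3LYP-D3(BJ)/def2-SVP in the gas phase is 15.8 kcal/mol above the complex of the two partners, with N8-C2 at 2.10 Å (bond order 0.50), N5-C7 at 1.83 Å (0.66).

Where does each bond pass its own midpoint? For the bond at the bromine-bearing carbon, N5-C7 is half changed at 50% of the stretch of the path in which the bonds change. For the bond at the methyl-bearing carbon, N8-C2 is half changed at 59% of that stretch.

The height of the climb is the last question. The path's own level yields a barrier in electronic energy above the complex of the two partners at B3LYP-D3(BJ)/def2-SVP in the gas phase that comes to 23.3 kcal/mol. One method is one opinion, and a second one on the same geometry returns a barrier in electronic energy above the complex of the two partners at ωB97M-V/def2-TZVP//B3LYP-D3(BJ)/def2-SVP in the gas phase that comes to 27.0 kcal/mol.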